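`CN(C)C(=O)[C@H:2]1[CH2:8][O:7][C:5]1=O`

Question: for the reaction below, which bonds change between the labelled atoms, and how high is the barrier of the step?

A dimethylamide group sits on C2 and a carbonyl oxygen sits on C5 in the reaction as drawn: `CN(C)C(=O)[C@H:2]1[CH2:8][O:7][C:5]1=O>>CN(C)C(=O)[CH:2]=[CH2:8].O=[C:5]=[O:7]`.

As drawn, from left to right, this step is a loss of carbon dioxide from a beta-lactone ([2+2] cycloreversion to an alkene).

The reactant `CN(C)C(=O)[C@H:2]1[CH2:8][O:7][C:5]1=O` is a ring of four atoms, linked in the sequence C2, C8, O7, C5 and back to C2. C2 bears one hydrogen and the carbonyl carbon of the dimethylamide group, and it is a stereocentre as drawn. C8 is a methylene carbon, joined to C2 and to the ring oxygen O7. C5 is the carbonyl carbon of the lactone: it bears the oxygen outside the ring through a double bond and the ring oxygen O7 through a single bond, and it is joined to C2. The nitrogen of the dimethylamide group carries two methyl groups and stands outside the ring, one carbonyl carbon away from C2.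

Two ring bonds break, and they share no atom: C2-C5 breaks and C8-O7 breaks. The other two ring bonds stay in place, and the ring opens into two separate molecules. C2-C8 rises to a double bond in the alkene `[CH2:8]=[CH:2]C(=O)N(C)C`, where C2 now bears one hydrogen and the dimethylamide group and C8 is a methylene end. O7-C5 rises to a double bond in carbon dioxide, `O=[C:5]=[O:7]`, where C5 now bears two doubly bonded oxygens, O7 and the carbonyl oxygen of the lactone.

In this class one molecule passes through the saddle point; level, geometries and harmonic frequencies: B3LYP-D3(BJ)/def2-SVP, gas phase; both barriers count from the reactant at its lowest located minimum. Added here is the change in zero-point energy, the energy that a molecule's vibrations keep even at absolute zero. The barrier goes from 37.5 kcal/mol in electronic energy to 34.6 kcal/mol with zero-point energy: by -2.9 kcal/mol. 170 reactions counted for the class: a median correction of -2.4 kcal/mol, four in five between -2.8 kcal/mol and -2.0 kcal/mol. Among these reactions a correction of -2.4 kcal/mol brought the electronic barrier to the one with zero-point energy, within a margin of 0.4 kcal/mol, in at least four cases in five. For this reaction the median correction gives 35.1 kcal/mol, the computed barrier 34.6 kcal/mol: a gap of 0.5 kcal/mol, outside the margin.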